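`CC(C)[N:3]=[N+:4]=[N-:7].N#C[C:2](C#N)=[CH2:9]>>CC(C)[N:3]1[N:4]=[N:7][CH2:9][C:2]1(C#N)C#N`

`CC[N:3]=[N+:4]=[N-:7].N#C[C:2](C#N)=[CH2:9]>>CC[N:3]1[N:4]=[N:7][CH2:9][C:2]1(C#N)C#N`

The pair shown is made of two reactions of a single class: each time, from left to right as drawn, a 1,3-dipolar cycloaddition of an azide to an alkene.

The one thing that separates the two drawings is the group on N3: an isopropyl group in the isopropyl member, an ethyl group in the ethyl member. On the left-hand side of each reaction stand two molecules. One is the azide, a straight chain of three nitrogens, N3, N4 and N7, with a plus charge drawn on N4 and a minus charge on N7. The other is the same alkene in both members, with two cyano groups on C2 and a bare methylene end at C9. On the right-hand side stands one molecule, a five-membered ring of N3, N4, N7, C9 and C2, with the drawn charges gone. Two bonds are new there: N3-C2 and N7-C9. Two double bonds of the left-hand side are gone as such: C2-C9 drops to a single bond, and N3-N4 drops to a single bond. The changed group sits directly on N3, an atom whose bonds change, on both sides: at the end of the azide chain on the left, and on the ring nitrogen bonded to C2 on the right.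

At neither level is a structure relaxed again: reactants and products stand as optimised at B3LYP-D3(BJ)/def2-SVP; either member's reaction energy is a difference between the separate, relaxed molecules of the two sides: right-hand side less left-hand side; lower means more negative or less positive, and a lower member is named only where the two differ by more than 1.0 kcal/mol; what is compared throughout is the electronic reaction energy in the gas phase.

The isopropyl member has a reaction energy of -19.1 kcal/mol at B3LYP-D3(BJ)/def2-SVP, the ethyl member one of -19.7 kcal/mol; the two differ by 0.6 kcal/mol: too close to call.

Taken at B3LYP-D3(BJ)/def2-TZVP, the reaction energy is -12.4 kcal/mol in the isopropyl member's case and -13.5 kcal/mol in the ethyl member's; the ethyl member's reaction energy is the lower of the two, by 1.1 kcal/mol.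

On paper, the ethyl member's reaction forwards and the isopropyl member's backwards add up to an exchange, whose energy is the ethyl member's reaction energy less the isopropyl member's.

The shifts from B3LYP-D3(BJ)/def2-SVP to B3LYP-D3(BJ)/def2-TZVP are +6.7 kcal/mol (the isopropyl member) and +6.2 kcal/mol (the ethyl member); the difference was -0.6 kcal/mol and becomes -1.1 kcal/mol: a change of 0.5 kcal/mol.

Within the class (837 counted pairs from 758 reactions), 0.5 kcal/mol is the median size of a difference's change, 6.8 kcal/mol that of a reaction energy's shift; in eight pairs out of ten the change is 1.0 kcal/mol or less; ranking is possible at B3LYP-D3(BJ)/def2-SVP for 574 pairs: at B3LYP-D3(BJ)/def2-TZVP the ranking comes out the same in 490, opposite in 1, too close to call in 83; the pairs counted for the class include this pair.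

Given a further pair from this class, estimate the difference at B3LYP-D3(BJ)/def2-TZVP by the one at B3LYP-D3(BJ)/def2-SVP; eight times out of ten the two lie within 1.0 kcal/mol; of the 574 ranked pairs the ranking survives in 490; for a single reaction energy the median shift is 6.8 kcal/mol: at least twice a difference's 0.5 kcal/mol; the 1.0 kcal/mol reflects how the differences scatter, not how accurate either level is.

The rule, applied to this pair, misses by 0.5 kcal/mol, within the 1.0 kcal/mol allowed; and a ranking is possible at B3LYP-D3(BJ)/def2-TZVP (the ethyl member lower) but not at B3LYP-D3(BJ)/def2-SVP.

How often such an estimate holds was counted on some computed cases of the class; for further cases it may hold less often.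

B3LYP-D3(BJ)/def2-TZVP puts the reaction energies too high: on the same geometries ωB97M-V/def2-TZVP gives -22.7 kcal/mol for the isopropyl member and -24.1 kcal/mol for the ethyl member.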